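`N#[C:1][CH2:7]/[C:6](O)=[N:4]/N`

At the saddle point the reacting atoms C1, C7, C6 and N4 form a ring of four atoms, and every bond that changes lies in it. The step is `N#[C:1][CH2:7]/[C:6](O)=[N:4]/N>>N#[C:1][N:4](N)[C:6](O)=[CH2:7]`. In the reactant `N#[C:1][CH2:7]/[C:6](O)=[N:4]/N` the cyano carbon C1 is bonded to the methylene carbon C7, which is bonded to C6; C6 carries the hydroxyl group and is drawn with a double bond to N4, and N4 carries the amino group. In the product `[CH2:7]=[C:6](O)[N:4](N)[C:1]#N` the cyano group stands on N4. Reading the two structures against each other, C7-C1 breaks and N4-C1 forms. C7-C6 rises to a double bond, which leaves C7 as a terminal methylene end. C6-N4 drops to a single bond. The cyano group thus passes from one end of the chain of three atoms C7, C6 and N4 to the other, and the double bond passes the opposite way.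

The saddle point and the minima on both sides of it were optimised at B3LYP-D3(BJ)/def2-SVP, and each of the other levels is a single point on those structures. How high is the barrier of this cyano shift, and how far apart do the values of the four levels lie? What is the reaction energy between the two minima? For the energies, the level is B3LYP-D3(BJ)/def2-SVP in the gas phase and the energies are given in electronic energy, unless something else is named; a barrier is counted from the minimum at the reactant end of the path.

For the climb to the ring of four atoms, keeping the structures of the saddle point and of the minima on both sides as B3LYP-D3(BJ)/def2-SVP gave them, the barrier in electronic energy above the minimum at the reactant end of the path in the gas phase is 65.5 kcal/mol at B3LYP-D3(BJ)/def2-SVP, 66.0 kcal/mol at B3LYP/def2-SVP, 69.2 kcal/mol at M06-2X/def2-TZVP and 69.4 kcal/mol at ωB97M-V/def2-TZVP.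

The reaction energies belong to the same set of structures. The geometry's own level yields a reaction energy of 18.5 kcal/mol in electronic energy between the minima at the two ends of the path at B3LYP-D3(BJ)/def2-SVP in the gas phase. Leaving out the dispersion term yields a reaction energy of 19.2 kcal/mol in electronic energy between the minima at the two ends of the path at B3LYP/def2-SVP//B3LYP-D3(BJ)/def2-SVP in the gas phase. The two remaining single points come out as a reaction energy of 20.9 kcal/mol in electronic energy between the minima at the two ends of the path at M06-2X/def2-TZVP//B3LYP-D3(BJ)/def2-SVP in the gas phase and a reaction energy of 22.8 kcal/mol in electronic energy between the minima at the two ends of the path at ωB97M-V/def2-TZVP//B3LYP-D3(BJ)/def2-SVP in the gas phase.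

Now the shifts of the barrier against the geometry's own level, in the same order. For the dispersion term, at B3LYP-D3(BJ)/def2-SVP, in electronic energy, the D3(BJ) dispersion term moves the barrier, counted from the minimum at the reactant end of the path, by 0.5 kcal/mol, which counts as about the same. Going from B3LYP-D3(BJ)/def2-SVP to M06-2X/def2-TZVP//B3LYP-D3(BJ)/def2-SVP, in electronic energy in the gas phase, raises the barrier, counted from the minimum at the reactant end of the path, by 3.7 kcal/mol. Going from B3LYP-D3(BJ)/def2-SVP to ωB97M-V/def2-TZVP//B3LYP-D3(BJ)/def2-SVP, in electronic energy in the gas phase, raises the barrier, counted from the minimum at the reactant end of the path, by 3.9 kcal/mol.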